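`C[C:5]1=[CH:1][CH2:7][S:4](=O)(=O)[CH2:8][CH:3]=[C:10]1c1cc(F)cc(F)c1`

The sulfur atom S4 carries two oxygen atoms and is bonded to two methylene carbons, C7 and C8. C7 is attached to C1, which is double-bonded to C5, and C5 bears a methyl group. C8 is attached to C3, which is double-bonded to C10, and C10 bears a difluorophenyl ring. C5 and C10 are bonded to each other. The reactant is thus a seven-membered ring. The step as drawn is `C[C:5]1=[CH:1][CH2:7][S:4](=O)(=O)[CH2:8][CH:3]=[C:10]1c1cc(F)cc(F)c1>>C/[C:5]([CH:1]=[CH2:7])=[C:10](\c1cc(F)cc(F)c1)[CH:3]=[CH2:8].O=[S:4]=O`. The step drawn here, read from left to right, is a cheletropic loss of sulfur dioxide from a 2,7-dihydrothiepine 1,1-dioxide to a hexa-1,3,5-triene whose middle double bond is cis along the chain. In the triene that forms, the chain runs cis through the middle double bond, so the two other groups on that bond, one of them a methyl group, stand cis to each other; whether the bond is labelled E or Z depends only on the priority ranks of its groups.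

Two bonds break, C7-S4 and C8-S4, and S4 leaves with its two oxygen atoms. In the drawing, C5-C10, C1-C7 and C3-C8 rise to double bonds, while C1-C5 and C10-C3 drop to single bonds.

The forecaster reasoned that the ring would unzip at the sulfur through a single transition state, with both carbon-sulfur bonds lengthening in one event. It reasoned that density released at C8 would spread over C3 and C10 into the aryl ring, whereas it expected density released at C7 to gain only weak help from the methyl group on C5. The forecaster concluded that the side better able to carry partial allylic character should run ahead. The forecaster expected C8-S4 to lengthen first, with C7-S4 following closely. The forecaster judged that a large driving force would keep the transition state from being late, and it concluded that the transition state would lie midway. The forecaster reasoned that weak carbon-sulfur bonds and a flexible ring would keep the barrier down.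

Barriers are counted from the minimum at the reactant end of the path; unless something else is named they are given in electronic energy, in the gas phase, at B3LYP-D3(BJ)/def2-SVP. Bond orders are Wiberg bond orders in the IAO basis. The atoms to watch are S4 and its neighbours C7 and C8. In the calculation, at 3% of the stretch of the path in which the bonds change the electronic energy at B3LYP-D3(BJ)/def2-SVP in the gas phase is 7.6 kcal/mol above the minimum at the reactant end of the path, with C7-S4 at 1.86 Å (bond order 0.70), C8-S4 at 1.94 Å (0.65).

Where does the transition state lie? The transition state comes at 48% of the stretch of the path in which the bonds change. For the bonds to S4, at 48% of the stretch of the path in which the bonds change the electronic energy at B3LYP-D3(BJ)/def2-SVP in the gas phase is 23.1 kcal/mol above the minimum at the reactant end of the path, with C7-S4 at 2.31 Å (bond order 0.30), C8-S4 at 2.49 Å (0.20). The blind forecast that the transition state would be central does not hold: judged by how far the bond changes have come at the transition state, 67% on average (under 40% early, over 60% late), the transition state is late; the per cent of the stretch says where it lies on the way, which is another measure.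

Do C7-S4 and C8-S4 change together or one after the other? C8-S4 is half changed at 34% of the stretch of the path in which the bonds change, and C7-S4 is half changed at 42% of that stretch. The blind forecast that C8-S4 would change before C7-S4 along the path has the numbers leaning in its favour: they put C8-S4 ahead, though not by enough on every measure for a firm call. On the shape of the path, the forecast that the path would run in one stage holds: along the path the bonds change in one stage.

At 48% of the stretch of the path in which the bonds change the path is not yet at its end: the energy there lies 7.0 kcal/mol above the minimum at the product end of the path. The calculation gives a reaction energy of 16.1 kcal/mol in electronic energy between the minima at the two ends of the path at B3LYP-D3(BJ)/def2-SVP in the gas phase. The forecaster's guess of a large driving force does not hold in electronic energy at this level: the step is uphill.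

How high is the climb to the transition state? One computed value is a barrier of 40.2 kcal/mol in electronic energy above the minimum at the reactant end of the path at ωB97M-V/def2-TZVP//B3LYP-D3(BJ)/def2-SVP in the gas phase. The path itself carries a barrier of 23.1 kcal/mol in electronic energy above the minimum at the reactant end of the path at B3LYP-D3(BJ)/def2-SVP in the gas phase. The blind forecast of 28.0 kcal/mol for the barrier in electronic energy above the minimum at the reactant end of the path at B3LYP-D3(BJ)/def2-SVP in the gas phase was 4.9 kcal/mol too high. B3LYP-D3(BJ)/def2-SVP puts this step's reaction energy too low: on the same geometries ωB97M-V/def2-TZVP gives +25.5 kcal/mol.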